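Put yourself in the forecaster's seat, with nothing in front of you but `[O:6]=[CH:3][C@H:7]1[CH2:8]CO1` and its three products. The forecaster thought at once of a fragmentation done in one motion, with nothing in the molecule expected to lend real help.

Read the drawing with me. The starting material is a four-membered ring that holds one oxygen, and C7, the ring carbon next to that oxygen, carries the aldehyde group. The aldehyde carbon is C3, its hydrogen is H3, its oxygen is O6. The neighbouring ring carbon C8 carries H8. With the labels in place the step is `C1O[C@@H:7]([CH:3]=[O:6])[CH2:8]1>>C1O[CH:7]=[CH:8]1.[H][H].[O+:6]#[C-:3]`. What has to happen? C3-H3 breaks. C8-H8 breaks. C3-C7 breaks. H3-H8 forms. Three bonds are given up and one new bond is made, and the reacting atoms C3, H3, H8, C8 and C7 close a ring of five atoms at the transition state. What leaves is carbon monoxide `[C-]#[O+]` and dihydrogen `[H][H]`, and what stays is the unsaturated ring `C1=COC1`.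

How did the forecaster get from there to a barrier? The forecaster reasoned that the ring oxygen could lend only slight support to the developing double bond. It reasoned that the aldehyde group, being the fragment that leaves, would stabilise nothing. The forecaster judged that handing one hydrogen to another hydrogen would be a poor orbital match with the carbon-hydrogen bonds, so a very costly climb was expected.

And the position of the transition state? The forecaster reasoned that a step which gives up three bonds for one should have a late transition state, with both carbon-hydrogen bonds expected to be well stretched. Between the two, the forecaster thought the aldehyde carbon-hydrogen bond would be the weaker one and more directly tied to the release of carbon monoxide. The forecaster concluded that this bond should be stretched somewhat less than the ring carbon-hydrogen bond.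

Now the calculation. On the course of the step, the path has a single stage, and along the path C3-H3 and C8-H8 change together. Where do the two carbon-hydrogen bonds start? The calculation gives C3-H3 at 1.12 Å at the reactant end of the path and C8-H8 at 1.10 Å. At the saddle point it finds H3-H8 at 0.93 Å and C3-H3 at 1.66 Å and C8-H8 at 1.53 Å and C3-C7 at 2.16 Å at the transition state. Set the two carbon-hydrogen distances side by side: C8-H8 at the transition state, 1.53 Å, is shorter than C3-H3, 1.66 Å. So the guess that the aldehyde carbon-hydrogen bond would be the less stretched of the two does not hold.

Distances are one way to look, bond orders another. A word on terms: by bond order is meant the Wiberg bond order in the IAO basis, by charge the IAO charge, at B3LYP-D3(BJ)/def2-SVP. Counted that way, the four forming and breaking bonds have made 62% of their change in bond order on average at the transition state. For the new bond taken alone, H3-H8 has made 53% of its change in bond order.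

How high is the climb? One convention before the number: unless something else is named, an energy here is an electronic energy at ωB97M-V/def2-TZVP on geometries from B3LYP-D3(BJ)/def2-SVP in the gas phase, and a barrier is counted from the minimum at the reactant end of the path. The calculation gives an 82.0 kcal/mol barrier in electronic energy above the minimum at the reactant end of the path at ωB97M-V/def2-TZVP//B3LYP-D3(BJ)/def2-SVP in the gas phase.

Now take the guesses one at a time, as you would check your own. On the position of the saddle point: the blind forecast that the transition state would be late holds: this is a late transition state. On the height of the climb: the blind forecast of 90.0 kcal/mol for the barrier in electronic energy above the minimum at the reactant end of the path at ωB97M-V/def2-TZVP//B3LYP-D3(BJ)/def2-SVP in the gas phase came out 8.0 kcal/mol too high. On the ring carbon-hydrogen bond: the blind forecast of 1.45 Å for C8-H8 at the transition state came out 0.08 Å too short, which counts as a hit. On the aldehyde carbon-hydrogen bond: the forecast of 1.35 Å for C3-H3 came out 0.31 Å too short.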